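`CN(C)C(=O)[C:6]1=[CH:1][CH2:8][S:7](=O)(=O)[C:9]1(C)C`

Two bonds have to break, C8-S7 and C9-S7, and I read them off the reaction as drawn: `CN(C)C(=O)[C:6]1=[CH:1][CH2:8][S:7](=O)(=O)[C:9]1(C)C>>CN(C)C(=O)[C:6]([CH:1]=[CH2:8])=[C:9](C)C.O=[S:7]=O`. No pair of unbonded atoms has to join. I write that down and turn to the reactant, `CN(C)C(=O)C1=CCS(=O)(=O)C1(C)C`.

I count its ring. It has five members, four carbons and one sulfur. Now I go round it by label: S7 is bonded to C8 and C9, C8 to C1, C1 to C6, and C6 to C9. S7 carries two oxygens, each drawn with a double bond. C8 is a methylene. C1 carries one hydrogen. C6 carries the dimethylamide group. C9 carries two methyl groups and has no hydrogen. C1 and C6 share the one carbon-carbon double bond of the ring. Each breaking bond ties S7 to a different carbon: C8-S7 to the methylene, C9-S7 to the carbon with the methyl groups.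

Two molecules come out, `[CH2:8]=[CH:1][C:6](C(=O)N(C)C)=[C:9](C)C` and `O=[S:7]=O`. S7 leaves with both its oxygens. The carbons that stay form a chain, with C8, C1, C6 and C9 in a row. The dimethylamide group stays on C6, and both methyl groups stay on C9. In that chain C1-C6 drops to a single bond. C8-C1 rises to a double bond. C6-C9 rises to a double bond.

As drawn, from left to right, this step is a cheletropic loss of sulfur dioxide from a 3-sulfolene to a diene.

That settles the atoms, and I commit to this list of bonds. Now I need my terms for the path. On energies, energies are given in electronic energy at B3LYP-D3(BJ)/def2-SVP in the gas phase and a barrier is counted from the minimum at the reactant end of the path, unless something else is named. On bonds, the charges are IAO charges and the bond orders are of Wiberg's kind, in the IAO basis.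

I turn to S7 and its two carbon neighbours, C8 and C9.

At 25% of the stretch of the path in which the bonds change, the electronic energy at B3LYP-D3(BJ)/def2-SVP in the gas phase is 16.3 kcal/mol above the minimum at the reactant end of the path, with C8-S7 at 2.15 Å (bond order 0.53), C9-S7 at 2.11 Å (0.54).

Where does the transition state lie? The transition state comes at 47% of the stretch of the path in which the bonds change.

How far have the two breaking bonds come by then? The two breaking bonds have made 60% of their change in bond order at the transition state, on average: by that measure (under 40% early, over 60% late) it is central; where it lies on the way, in per cent of the stretch, is another measure.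

The path has a single stage.

How high is the barrier? The calculation gives a 22.5 kcal/mol barrier at B3LYP-D3(BJ)/def2-SVP in the gas phase, in electronic energy, above the minimum at the reactant end of the path. Right beside it stands a 37.8 kcal/mol barrier at ωB97M-V/def2-TZVP//B3LYP-D3(BJ)/def2-SVP in the gas phase, in electronic energy, above the minimum at the reactant end of the path.

I go back to S7 and look at C8-S7 and C9-S7 once more.

At 50% of the stretch of the path in which the bonds change, the electronic energy at B3LYP-D3(BJ)/def2-SVP in the gas phase is 22.4 kcal/mol above the minimum at the reactant end of the path, with C8-S7 at 2.48 Å (bond order 0.25), C9-S7 at 2.35 Å (0.30).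

From the point at 50% of that stretch the energy has 17.8 kcal/mol yet to fall to the minimum at the product end of the path.

For the whole step I write down a 4.6 kcal/mol reaction energy at B3LYP-D3(BJ)/def2-SVP in the gas phase, in electronic energy, between the minima at the two ends of the path. On the same geometries the more reliable ωB97M-V/def2-TZVP gives this step a reaction energy of +16.6 kcal/mol.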